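In `C[C:6](=O)[O:1]/[CH:9]=[N:7]/c1ccc(Cl)cc1>>C[C:6](=O)[N:7](c1ccc(Cl)cc1)[CH:9]=[O:1]`, the bond N7-C6 has to be made and the bond O1-C6 broken. As drawn, from left to right, this step is a Mumm rearrangement.

What is the reactant? `C[C:6](=O)[O:1]/[CH:9]=[N:7]/c1ccc(Cl)cc1` is an open chain around the reacting atoms C6, O1, C9 and N7, linked in that sequence. C6 is the carbonyl carbon of an acetyl group: it bears a methyl group, a doubly bonded oxygen and O1. O1 is a bridging oxygen, singly bonded to C6 and to C9. C9 bears one hydrogen and is doubly bonded to N7. N7 bears a benzene ring with a chlorine para to it. That benzene ring is the one ring in the molecule, and no atom carries a formal charge.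

Which bonds change? Along the chain, N7 stands three bonds from C6. The acetyl carbon C6 exchanges O1 for N7 as its partner: N7-C6 forms and O1-C6 breaks. C9-O1 rises to a double bond, and C9-N7 drops to a single bond. The methyl group, the acetyl oxygen, the hydrogen on C9 and the chlorophenyl ring keep their bonds as drawn.

What is new in the product? In `C[C:6](=O)[N:7]([CH:9]=[O:1])c1ccc(Cl)cc1`, N7 has three single bonds, to C6, to C9 and to the ring. C9 is now a formyl carbon, bearing its hydrogen and a doubly bonded O1. Reactant and product hold the same atoms.

Barriers from the reactant at its lowest located minimum, in electronic energy, in the gas phase, on geometries optimised at B3LYP-D3(BJ)/def2-SVP. 22.6 kcal/mol at B3LYP-D3(BJ)/def2-SVP, 25.0 kcal/mol at ωB97M-V/def2-TZVP: this step's barrier moves by +2.4 kcal/mol between the two. Over 110 steps of the class, computed alike, that change has a median of +1.9 kcal/mol; its middle eight tenths run from +0.8 kcal/mol to +2.7 kcal/mol: this step lies inside that span. A next step of this class computed alike: its barrier at B3LYP-D3(BJ)/def2-SVP plus the class's median, give or take 1.1 kcal/mol, is what to expect at ωB97M-V/def2-TZVP: it held in eight of ten or more of these steps. For this step too the sum came within the allowance: 24.5 kcal/mol, 0.5 kcal/mol from its barrier at ωB97M-V/def2-TZVP; with nothing added the two barriers lie 2.4 kcal/mol apart; this step is one of the 110 steps counted.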